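What happens to the atoms of this molecule in the step drawn below, and how high is its barrier?

Begin with the groups, as the drawing gives them: `COc1ccc([SiH2:6][C:5](C)=[O:4])cc1>>COc1ccc([SiH2:6][O:4][C:5]C)cc1`. On Si6 sit two hydrogens and a benzene ring, and that ring carries a methoxy group at the position para to silicon. Next to Si6 stands C5, which bears a methyl group and is joined by a double bond to O4.

The step drawn here, read from left to right, is a 1,2-shift of silicon from carbon to oxygen in an acylsilane.

Let us go through the reactant atom by atom. Si6 has four neighbours: the two hydrogens, one ring carbon and C5. C5 has three neighbours: Si6, O4 and the methyl carbon, and with O4 it forms an acetyl group attached to silicon through C5. O4 has a single neighbour, C5, and carries no other group. No atom bears a formal charge on either side of the arrow, and the two sides are isomers, with the same atoms connected in a different way.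

Now the changes, which all lie among Si6, C5 and O4. Three bonds change. The Si6-O4 bond forms. The Si6-C5 bond breaks. The C5-O4 bond drops to a single bond. The benzene ring, the methoxy group, the two hydrogens on silicon and the methyl group stay as drawn, and no bond to hydrogen changes.

What is new in the product, `C[C:5][O:4][SiH2:6]c1ccc(OC)cc1`, is the chain of silicon, oxygen and carbon: O4 now bears Si6 and C5, and C5 has two neighbours, O4 and the methyl carbon, which as drawn makes it a carbene carbon.

Counted from the reactant at its lowest located minimum; in this class one molecule passes through the saddle point; all at B3LYP-D3(BJ)/def2-SVP in the gas phase, the geometries and harmonic frequencies too. Zero-point energy is what a molecule's vibrations keep at absolute zero; a barrier takes in its change from starting point to saddle point. 35.0 kcal/mol in electronic energy, 34.3 kcal/mol with zero-point energy: a correction of -0.7 kcal/mol. 81 reactions counted for the class: a median correction of -0.7 kcal/mol, four in five between -1.1 kcal/mol and -0.4 kcal/mol. Among these reactions a correction of -0.7 kcal/mol brought the electronic barrier to the one with zero-point energy, within a margin of 0.4 kcal/mol, in at least four cases in five. Here: 34.3 kcal/mol with the median correction, 34.3 kcal/mol by the calculation: 0.0 kcal/mol apart, inside the margin. B3LYP-D3(BJ)/def2-SVP puts this step's electronic barrier too high: on the same geometries ωB97M-V/def2-TZVP gives 27.5 kcal/mol.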